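Start with the two molecules as drawn. In `O=[C:2]=[CH:9]F` the carbon C2 sits between the oxygen and C9, double-bonded to each, and C9 carries a fluorine and a hydrogen. In `CCO[CH:4]=[CH2:6]` the carbon C4 bears the ethoxy group, and its neighbour C6 is a plain methylene end. The product `CCO[C@@H:4]1[C:2](=O)[C@@H:9](F)[CH2:6]1` is a ring of four carbons with the carbonyl still on C2, the ethoxy group on the ring carbon C4 next to it, and the fluorine on C9 on the other side of the carbonyl.

Reading the change off these drawings is simple bookkeeping. C9-C6 forms and C2-C4 forms. C9-C2 drops to a single bond, and C4-C6 drops to a single bond as well. The ether oxygen thus ends up beside the ketone carbon, and the methylene C6 is joined to the fluorinated carbon.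

The saddle point of this step, and the minima on both sides of it, were optimised at B3LYP-D3(BJ)/def2-SVP in the gas phase. Every other level named below was applied to those same structures without re-optimising them. What a synthetic chemist wants to know is plain enough. How high is the barrier at the level that gave the geometries? What does each of the other levels make of it? How far does each number stand from the first one?

A word on conventions comes before any energy: unless something else is named, an energy here is an electronic energy at B3LYP-D3(BJ)/def2-SVP in the gas phase, and a barrier is counted from the separated molecules. For the ring closure the optimisation yields a 10.8 kcal/mol barrier in electronic energy above the separated molecules at B3LYP-D3(BJ)/def2-SVP in the gas phase. With the other basis set on the same functional, the result is an 8.6 kcal/mol barrier in electronic energy above the separated molecules at B3LYP-D3(BJ)/6-31G(d)//B3LYP-D3(BJ)/def2-SVP in the gas phase. Next in the series stands a 15.4 kcal/mol barrier in electronic energy above the separated molecules at M06-2X/def2-TZVP//B3LYP-D3(BJ)/def2-SVP in the gas phase. After that comes an 8.9 kcal/mol barrier in electronic energy above the separated molecules at PBE0-D3(BJ)/def2-TZVP//B3LYP-D3(BJ)/def2-SVP in the gas phase. The series of barriers ends with a 12.9 kcal/mol barrier in electronic energy above the separated molecules at ωB97X-D/def2-SVP//B3LYP-D3(BJ)/def2-SVP in the gas phase.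

The reaction energies are a separate matter. The geometry's own level has a reaction energy in electronic energy between the separate, relaxed molecules of the two sides at B3LYP-D3(BJ)/def2-SVP in the gas phase that comes to -34.4 kcal/mol. Then there is a reaction energy in electronic energy between the separate, relaxed molecules of the two sides at B3LYP-D3(BJ)/6-31G(d)//B3LYP-D3(BJ)/def2-SVP in the gas phase that comes to -36.3 kcal/mol. The third entry is a reaction energy in electronic energy between the separate, relaxed molecules of the two sides at M06-2X/def2-TZVP//B3LYP-D3(BJ)/def2-SVP in the gas phase that comes to -33.1 kcal/mol. The fourth is a reaction energy in electronic energy between the separate, relaxed molecules of the two sides at PBE0-D3(BJ)/def2-TZVP//B3LYP-D3(BJ)/def2-SVP in the gas phase that comes to -38.1 kcal/mol. The fifth is a reaction energy in electronic energy between the separate, relaxed molecules of the two sides at ωB97X-D/def2-SVP//B3LYP-D3(BJ)/def2-SVP in the gas phase that comes to -40.4 kcal/mol.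

Now the distances of the barriers from the starting value, in the same sequence of levels. Set against B3LYP-D3(BJ)/def2-SVP, B3LYP-D3(BJ)/6-31G(d)//B3LYP-D3(BJ)/def2-SVP lowers the barrier, counted from the separated molecules, by 2.2 kcal/mol, both in electronic energy in the gas phase. Set against B3LYP-D3(BJ)/def2-SVP, M06-2X/def2-TZVP//B3LYP-D3(BJ)/def2-SVP raises the barrier, counted from the separated molecules, by 4.7 kcal/mol, both in electronic energy in the gas phase. Set against B3LYP-D3(BJ)/def2-SVP, PBE0-D3(BJ)/def2-TZVP//B3LYP-D3(BJ)/def2-SVP lowers the barrier, counted from the separated molecules, by 1.9 kcal/mol, both in electronic energy in the gas phase. Set against B3LYP-D3(BJ)/def2-SVP, ωB97X-D/def2-SVP//B3LYP-D3(BJ)/def2-SVP raises the barrier, counted from the separated molecules, by 2.1 kcal/mol, both in electronic energy in the gas phase.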